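`C/[N+:5]([CH2-:2])=[CH:8]/C#N.C[C:4]#[CH:6]`

How far along its path does the saddle point of this step lie, and where does that place the step among the others of its class?

A cyano group sits on C8, which carries one hydrogen and is joined to N5 by a double bond. N5 carries a methyl group and a formal positive charge. C2, bonded to N5, is a methylene end with a formal negative charge, and it bears two hydrogens and no other group. In the second reactant, C4 carries a methyl group, and C6, at the other end of the triple bond, carries one hydrogen. The reaction as drawn is `C/[N+:5]([CH2-:2])=[CH:8]/C#N.C[C:4]#[CH:6]>>C[N:5]1[CH2:2][C:4](C)=[CH:6][C@@H:8]1C#N`. As drawn, from left to right, this step is a 1,3-dipolar cycloaddition of an azomethine ylide to an alkyne.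

The ylide `[CH2-:2]/[N+:5](C)=[CH:8]\C#N` is a chain of three atoms, C2, N5 and C8, and both of its carbon ends are open to the alkyne `[CH:6]#[C:4]C`. C8-C6 forms between the carbon with the cyano group and the alkyne end with the hydrogen. C2-C4 forms between the methylene end and the alkyne end with the methyl group. C6-C4 drops from the triple bond of the alkyne to the double bond of the product. C2-N5 is drawn as a single bond on both sides. No bond breaks as drawn.

The product `C[C:4]1=[CH:6][C@H:8](C#N)[N:5](C)[CH2:2]1` has a five-membered ring, which runs N5, C2, C4, C6, C8 and back to N5. In that ring N5 has three single bonds, to its methyl group, to C2 and to C8, and it bears no formal charge. C2 is now a ring methylene group with no formal charge. C4 bears its methyl group and C6 its hydrogen, and these two atoms are the double bond of the ring. C8 bears its hydrogen and its cyano group, and with N5 and C6 as its other neighbours it is a stereocentre, drawn as one configuration.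

A bond's progress is the share made of its change in Wiberg bond order from end to end of the path; the energies, electronic, in the gas phase, at B3LYP-D3(BJ)/def2-SVP, count from the complex of the two partners. 8.0 kcal/mol is the barrier, -67.2 kcal/mol the reaction energy. The saddle point in numbers: C8-C6 2.49 Å (bond order 0.22) and C2-C4 2.33 Å (bond order 0.26). 23%: so far, on the mean, the two forming bonds have come at the saddle point; over 123 steps of the class, computed alike, the median is 21%, and the middle eight tenths run from 15% to 23%: this step lies at the upper edge of that span. Of these steps the half with a reaction energy of -67.2 kcal/mol or under has its saddle points at a median of 19%, the other half at 22%: in this class the bonds have come less far at the saddle points of the more downhill steps; this step is of the more downhill half. Beside two other classes computed alike, from the most downhill on, each with its median reaction energy and the median of how far the bonds have come at its saddle points: this step's own class, 123 steps: -67.2 kcal/mol, 21%; 97 steps of the kind a transfer of two hydrogens from an amine borane to a carbonyl group: -15.3 kcal/mol, 38%; 143 steps of the kind a [2+2] cycloreversion of a beta-lactone to a ketene and a carbonyl compound: +25.4 kcal/mol, 62%.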